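Notes to self on the cycloaddition of `CC(=O)[C:8]#[N+:1][O-:7]` with `c1cc([CH:9]=[CH2:5])ccn1`, giving `CC(=O)[C:8]1=[N:1][O:7][C@@H:9](c2ccncc2)[CH2:5]1`.

Start from what is drawn. In the nitrile oxide, C8 carries the acetyl group and is joined to N1, which bears the formal positive charge; O7 at the end bears the negative one. In the alkene, C9 carries the pyridyl ring, attached at the ring carbon opposite the nitrogen, and C5 is the plain methylene end. The product tells me which ends meet. C8-C5 forms and O7-C9 forms, so the oxygen lands on the carbon with the pyridyl group and the acetyl-bearing carbon lands on the methylene end. C8-N1 drops to a double bond and C5-C9 drops to a single bond. C9 becomes a stereocentre in the product. At the saddle point the reacting atoms form a ring of five atoms: C8, N1, O7, C9 and C5.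

All structures here, the saddle point and the minima on both sides, were optimised once; every other level below is a single point on those geometries. Convention for the energies: the level is B3LYP-D3(BJ)/def2-SVP in the gas phase and the energies are given in electronic energy, unless something else is named; a barrier is counted from the separated molecules.

How high is the barrier at the geometry's own level, and what is the reaction energy there? The optimised structures give a 3.1 kcal/mol barrier in electronic energy above the separated molecules at B3LYP-D3(BJ)/def2-SVP in the gas phase. Alongside it stands a reaction energy of -45.4 kcal/mol in electronic energy between the separate, relaxed molecules of the two sides at B3LYP-D3(BJ)/def2-SVP in the gas phase.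

What does the same saddle point give at the other levels? I take them name by name, starting with the closest relative of the geometry's level. There I get a 9.8 kcal/mol barrier in electronic energy above the separated molecules at B3LYP/def2-SVP//B3LYP-D3(BJ)/def2-SVP in the gas phase, and going from B3LYP-D3(BJ)/def2-SVP to B3LYP/def2-SVP//B3LYP-D3(BJ)/def2-SVP, in electronic energy in the gas phase, raises the barrier, counted from the separated molecules, by 6.7 kcal/mol. The reaction energy entry is a reaction energy of -39.0 kcal/mol in electronic energy between the separate, relaxed molecules of the two sides at B3LYP/def2-SVP//B3LYP-D3(BJ)/def2-SVP in the gas phase.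

Next in line, still in the same basis set, comes a 7.3 kcal/mol barrier in electronic energy above the separated molecules at ωB97X-D/def2-SVP//B3LYP-D3(BJ)/def2-SVP in the gas phase. As for the shift, going from B3LYP-D3(BJ)/def2-SVP to ωB97X-D/def2-SVP//B3LYP-D3(BJ)/def2-SVP, in electronic energy in the gas phase, raises the barrier, counted from the separated molecules, by 4.2 kcal/mol.

Then the two triple-zeta levels. One single point yields a 5.2 kcal/mol barrier in electronic energy above the separated molecules at PBE0-D3(BJ)/def2-TZVP//B3LYP-D3(BJ)/def2-SVP in the gas phase; going from B3LYP-D3(BJ)/def2-SVP to PBE0-D3(BJ)/def2-TZVP//B3LYP-D3(BJ)/def2-SVP, in electronic energy in the gas phase, raises the barrier, counted from the separated molecules, by 2.1 kcal/mol. The other yields an 8.1 kcal/mol barrier in electronic energy above the separated molecules at ωB97M-V/def2-TZVP//B3LYP-D3(BJ)/def2-SVP in the gas phase; going from B3LYP-D3(BJ)/def2-SVP to ωB97M-V/def2-TZVP//B3LYP-D3(BJ)/def2-SVP, in electronic energy in the gas phase, raises the barrier, counted from the separated molecules, by 5.0 kcal/mol. Their reaction energies, in that order, are a reaction energy of -49.9 kcal/mol in electronic energy between the separate, relaxed molecules of the two sides at PBE0-D3(BJ)/def2-TZVP//B3LYP-D3(BJ)/def2-SVP in the gas phase and a reaction energy of -53.4 kcal/mol in electronic energy between the separate, relaxed molecules of the two sides at ωB97M-V/def2-TZVP//B3LYP-D3(BJ)/def2-SVP in the gas phase.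

The remaining level has an 8.1 kcal/mol barrier in electronic energy above the separated molecules at M06-2X/6-311+G(d,p)//B3LYP-D3(BJ)/def2-SVP in the gas phase. For the record, going from B3LYP-D3(BJ)/def2-SVP to M06-2X/6-311+G(d,p)//B3LYP-D3(BJ)/def2-SVP, in electronic energy in the gas phase, raises the barrier, counted from the separated molecules, by 5.0 kcal/mol.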